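`N#CC[N:9]=[N+:4]=[N-:3].CC(C)(C)OC[C:5]#[CH:8]`

The ring of five atoms in which the bonds change runs N9, N4, N3, C8, C5 and back to N9, and we read it off the reaction as drawn: `N#CC[N:9]=[N+:4]=[N-:3].CC(C)(C)OC[C:5]#[CH:8]>>CC(C)(C)OC[c:5]1[n:9](CC#N)[n:4][n:3][cH:8]1`. As drawn, from left to right, this step is a 1,3-dipolar cycloaddition of an azide to an alkyne. Partner A is `N#CC[N:9]=[N+:4]=[N-:3]`, which bears N3, N4 and N9, and partner B is `[CH:8]#[C:5]COC(C)(C)C`, which bears C5 and C8.

Let us walk around that ring. Two bonds form, N9-C5 and N3-C8. N9 carries the cyanomethyl group, C5 carries the tert-butoxymethyl group, C8 carries a hydrogen, and N3 is the terminal nitrogen with its formal negative charge. C5-C8 is drawn triple in partner B and as a ring bond in the product. N9-N4 and N4-N3 are drawn double in partner A and as ring bonds in the product.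

So what do we ask of the transition state? How long are the two new contacts, how far has each come, and where on the path does this point lie?

We look at the optimised structure, which has 2.22 Å for N9-C5 and 2.16 Å for N3-C8 at the transition state. For scale, we have N9-C5 at 1.36 Å at the product end of the path and N3-C8 at 1.36 Å. For the progress of these bonds we take a yardstick: by bond order is meant the Wiberg bond order in the IAO basis, at B3LYP-D3(BJ)/def2-SVP. The new contacts carry a bond order of 0.25 for N9-C5 at the transition state and a bond order of 0.31 for N3-C8. The drawn multiple bonds show a bond order of 1.43 for N9-N4, a bond order of 2.13 for N4-N3 and a bond order of 2.55 for C5-C8.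

Has one new bond come further than the other? N9-C5 stands at 20% of its change in bond order, and N3-C8 stands at 23% of its change in bond order. N3-C8 and N9-C5 are about equally far along at the transition state. The transition state is early, and the path runs in one stage.

Now we turn to energies. The setting, unless another is named: free energy (low modes after Grimme, 1 M), ωB97M-V/def2-TZVP//B3LYP-D3(BJ)/def2-SVP, the gas phase, with a barrier measured from the complex of the two partners. How high is the climb? The calculation puts it at a 22.6 kcal/mol barrier above the complex of the two partners, in free energy (low modes after Grimme, 1 M) at ωB97M-V/def2-TZVP//B3LYP-D3(BJ)/def2-SVP in the gas phase.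

Which pairing of frontier orbitals lies closer? The gap from the HOMO of partner A to the LUMO of partner B at B3LYP-D3(BJ)/def2-SVP, 8.6 eV, is larger than the gap from the HOMO of partner B to the LUMO of partner A at B3LYP-D3(BJ)/def2-SVP, 5.6 eV.

What does it cost, in electronic energy, to bend each partner into shape? The 17.9 kcal/mol of electronic energy to distort partner A, the 7.6 kcal/mol of electronic energy to distort partner B and the electronic interaction energy of -19.2 kcal/mol between them add up to the barrier of 6.3 kcal/mol in electronic energy above the separated molecules at B3LYP-D3(BJ)/def2-SVP in the gas phase.

And where does the step end? We arrive at a reaction energy of -63.8 kcal/mol between the minima at the two ends of the path, in free energy (low modes after Grimme, 1 M) at ωB97M-V/def2-TZVP//B3LYP-D3(BJ)/def2-SVP in the gas phase.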